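`C[C:9]#[N+:8][O-:1].COC[CH:2]=[CH2:4]>>COC[C@@H:2]1[C:9](C)=[N:8][O:1][CH2:4]1`

`[CH:9]#[N+:8][O-:1].COC[CH:2]=[CH2:4]>>COC[C@@H:2]1[CH:9]=[N:8][O:1][CH2:4]1`

Each of the two reactions drawn here, read from left to right, is a 1,3-dipolar cycloaddition of a nitrile oxide to an alkene.

The single change between the two structures is the group on C9: the methyl member has a methyl group there, the hydrogen member a hydrogen atom. C9 is itself a reacting atom, as it gains a bond, and the changed group stays on it. In each member, one partner is the nitrile oxide, a chain of C9, N8 and O1 with a triple bond C9-N8, a positive charge on N8 and a negative charge on O1. The other partner, the same in both members, is allyl methyl ether: its alkene is C2-C4, with the methoxymethyl group on C2 and C4 a methylene end. Two new bonds form, C9-C2 and O1-C4. C9-N8 drops to a double bond, C2-C4 drops to a single bond, and no bond breaks outright. The products are isoxazolines, each with a ring of five atoms: O1, N8, C9, C2 and C4.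

The zero of both barriers is the separated molecules; no structure is optimised anew for either level: the geometries are those of B3LYP-D3(BJ)/def2-SVP; the kind of energy and the medium stay the same throughout: electronic energy, in the gas phase; no lower barrier is named where the two lie within 1.0 kcal/mol.

At B3LYP-D3(BJ)/def2-SVP, the methyl member has a barrier of 9.1 kcal/mol and the hydrogen member one of 10.8 kcal/mol: the methyl member has the lower barrier, by 1.7 kcal/mol.

At B3LYP-D3(BJ)/def2-TZVP the barrier is 11.9 kcal/mol for the methyl member and 12.5 kcal/mol for the hydrogen member; at 0.6 kcal/mol apart the two are too close to call.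

The change from B3LYP-D3(BJ)/def2-SVP to B3LYP-D3(BJ)/def2-TZVP moves the methyl member's barrier by +2.8 kcal/mol and the hydrogen member's by +1.7 kcal/mol; with its sign, as the hydrogen member's barrier less the methyl member's, the gap reads +1.7 kcal/mol and then +0.6 kcal/mol: a move of 1.1 kcal/mol.

For the 781 pairs counted in this class, which 884 reactions make up, the median size of a barrier's move is 2.8 kcal/mol, that of a gap's move 0.3 kcal/mol; 0.7 kcal/mol or less is the move of eight gaps in ten; where the gap is called at B3LYP-D3(BJ)/def2-SVP, in 445 pairs, the order holds at B3LYP-D3(BJ)/def2-TZVP in 378, turns in none and is too close to call in 67; the count takes in this pair too.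

Turning to a further pair of the class, the estimate of the gap at B3LYP-D3(BJ)/def2-TZVP is the gap at B3LYP-D3(BJ)/def2-SVP, to within 0.7 kcal/mol in eight cases of ten; against a gap's 0.3 kcal/mol, a barrier's own median move is 2.8 kcal/mol: twice as much or more; these numbers leave aside how near either level comes to the truth.

Here the gap moves by 1.1 kcal/mol, which is beyond the allowance of 0.7 kcal/mol; the methyl member has the lower barrier at B3LYP-D3(BJ)/def2-SVP; at B3LYP-D3(BJ)/def2-TZVP the two are too close to call.

How often such an estimate holds was counted on some computed cases of the class; for further cases it may hold less often.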